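`C[Si](C)(C)O[C:4](=[CH2:2])[CH2:5][O:8][C:6]#[N:1]`

Let us start with what is on the board. C4 carries a trimethylsiloxy group, and it stands in the middle of a three-carbon chain. On one side the methylene end C2 is doubly bonded to C4; on the other side the methylene C5 holds O8. O8 carries the cyano group, with C6 triple-bonded to N1. The reactant is `[CH2:2]=[C:4]([CH2:5][O:8][C:6]#[N:1])O[Si](C)(C)C`, and the product we want is `C=C(CN=C=O)O[Si](C)(C)C`.

What has to happen can be read straight off the drawing. N1-C2 forms and O8-C5 breaks. C4-C2 drops to a single bond, C5-C4 rises to a double bond, C6-O8 rises to a double bond, and N1-C6 drops to a double bond. The atoms N1, C6, O8, C5, C4 and C2 make up a ring of six atoms at the transition state. When we come to how far each bond has moved, bond orders are Wiberg bond orders in the IAO basis.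

Before any calculation, what would one say from these structures? The forecaster expected no intermediate. It reasoned that the electrons of the alkene, the breaking sigma bond and the cyano triple bond would shift in one motion, so that the path would run in one stage. The forecaster argued that turning a cyanate into an isocyanate should release a great deal of energy. The forecaster concluded that such a step should have its transition state early. For the timing, the forecaster looked to the siloxy group. It reasoned, mistakenly, that this group could stabilise positive character at C4 once O8-C5 started to loosen; such a charge falls on the ends of the allyl unit, C5 and C2, not on its middle carbon. On the forecaster's premise, the leaving oxygen should then depart ahead of the arriving nitrogen, and O8-C5 should be further along its change than N1-C2. The forecaster also thought that the rearrangement should be intrinsically facile and that the siloxy group should lower the barrier further.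

Now we walk the path from the reactant end to the product end. What follows is electronic energy at B3LYP-D3(BJ)/def2-SVP in the gas phase wherever nothing else is named, with each barrier counted from the minimum at the reactant end of the path.

Where does the transition state lie? The transition state lies at 34% of the stretch of the path in which the bonds change. The blind forecast that the transition state would be early holds: judged by how far the bond changes have come, the transition state is early.

At the saddle point itself, we turn to the two bonds in the ring that are made and broken, N1-C2 and O8-C5. 34% into the stretch of the path in which the bonds change, the electronic energy at B3LYP-D3(BJ)/def2-SVP in the gas phase stands at 17.0 kcal/mol above the minimum at the reactant end of the path; N1-C2 is 2.48 Å long (bond order 0.17), O8-C5 is 2.06 Å long (0.34).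

How high is this saddle point? The climb comes out as a barrier of 17.0 kcal/mol in electronic energy above the minimum at the reactant end of the path at B3LYP-D3(BJ)/def2-SVP in the gas phase. Beside it stands a barrier of 22.1 kcal/mol in electronic energy above the minimum at the reactant end of the path at ωB97M-V/def2-TZVP//B3LYP-D3(BJ)/def2-SVP in the gas phase. The blind forecast of 19.0 kcal/mol for the barrier in electronic energy above the minimum at the reactant end of the path at B3LYP-D3(BJ)/def2-SVP in the gas phase was 2.0 kcal/mol too high, which counts as a hit.

Next we look at the same two bonds on the product side of the saddle point, with the energy alongside them. 75% into the stretch of the path in which the bonds change, the electronic energy at B3LYP-D3(BJ)/def2-SVP in the gas phase stands at 1.9 kcal/mol above the minimum at the reactant end of the path; N1-C2 is 1.86 Å long (bond order 0.64), O8-C5 is 2.53 Å long (0.05).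

Do the two bonds change together, or one after the other? In the calculation, O8-C5 is half changed at 27% of the stretch of the path in which the bonds change, and N1-C2 is half changed at 65% of that stretch. On the sequence, the blind forecast that O8-C5 would change before N1-C2 along the path holds: along the path O8-C5 changes before N1-C2.

That leaves the path taken as a whole, from one end to the other. The forecast that the path would run in one stage holds: along the path the bonds change in one stage.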